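In `C[C:1]#[N+:7][O-:5].COC[C:8]#[N:3]>>COC[c:8]1[o:5][n:7][c:1](C)[n:3]1`, the bonds to be made are C1-N3 and O5-C8, and none is drawn as broken. The step drawn here, read from left to right, is a 1,3-dipolar cycloaddition of a nitrile oxide to a nitrile. The nitrile oxide, acetonitrile oxide, supplies C1, N7 and O5: C1 carries a methyl group and a triple bond to N7, which has a formal positive charge, and O5, on N7, has a formal negative charge. The nitrile, methoxyacetonitrile, supplies C8 and N3, joined by a triple bond, with a methoxymethyl group on C8. In the product these five atoms form a new five-membered ring, drawn without formal charges; C1 now bears the methyl group with N3 and N7 as neighbours, and C8 the methoxymethyl group with N3 and O5. Geometries from B3LYP-D3(BJ)/def2-SVP; on them electronic energies in the gas phase, barriers from the separated molecules. -4.4 kcal/mol: by so much this step's barrier moves from B3LYP/def2-SVP, 12.9 kcal/mol, to B3LYP-D3(BJ)/def2-SVP, 8.5 kcal/mol. The class's own record, 66 steps computed alike: a median move of -4.9 kcal/mol, eight of ten from -5.7 kcal/mol to -4.2 kcal/mol: this step lies inside that span. The barrier at B3LYP/def2-SVP with the class's median added came within 0.8 kcal/mol of the barrier at B3LYP-D3(BJ)/def2-SVP in eight of ten or more of these steps: allow for as much on a next step of the class. With nothing added this step's barrier at B3LYP/def2-SVP lies 4.4 kcal/mol from the one at B3LYP-D3(BJ)/def2-SVP; the class's median brings it to 8.0 kcal/mol, which is 0.5 kcal/mol off: within the allowance. This step is itself among the 66 steps counted.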